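`C[N:1]1[C:8](=[O:2])[C:4](=[O:3])[CH:6]=[C:9]1c1ncco1`

Bonds to make and break, by atom label, start from N1, C8 and C4 in this step: `C[N:1]1[C:8](=[O:2])[C:4](=[O:3])[CH:6]=[C:9]1c1ncco1>>C/[N:1]=[C:9](\c1ncco1)[CH:6]=[C:4]=[O:3].[C-:8]#[O+:2]`. As drawn, from left to right, this step is a loss of carbon monoxide from a pyrrole-2,3-dione to an imidoylketene. N1-C8 and C8-C4 are the two bonds that break, and no pair of atoms that are apart on the left is joined by a new bond on the right. The left side is one molecule, a five-membered ring of one nitrogen and four carbons, with carbonyl groups on two neighbouring ring carbons. The right side has two molecules. C8 and O2 make up the smaller one, carbon monoxide, where C8-O2 rises to a triple bond, with a formal negative charge on C8 and a formal positive charge on O2. Loss of C8 from the ring leaves N1, C9, C6 and C4 as an open chain, and that chain is the other product. In it, N1-C9 rises to a double bond, which makes N1 an imine nitrogen. C6-C9 drops to a single bond. C4-C6 rises to a double bond, and C4, bearing O3, is the ketene carbon. N1 carries a methyl group, C6 one hydrogen, and C9 an oxazole ring joined through the carbon between its oxygen and nitrogen.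

Throughout this class one molecule becomes two; each reaction energy is the difference between the separate, relaxed molecules of the two sides: what the product side has, less what the reactant side has; everything here is at B3LYP-D3(BJ)/def2-SVP in the gas phase, the geometries and harmonic frequencies too; free energies are for ideal gases at 298.15 K, each species at 1 atm. This step's reaction energy is 42.0 kcal/mol in electronic energy and 25.3 kcal/mol in free energy: a correction of -16.7 kcal/mol. -13.2 kcal/mol is the entropy term by itself: splitting one molecule into two trades vibration for translation and rotation; zero-point energy and thermal enthalpy make up the other -3.5 kcal/mol of the correction. Leaving the class aside and counting all 8,144 computed steps in which one molecule becomes two, none larger than 24 non-hydrogen atoms, the correction has a median of -15.1 kcal/mol, and four in five lie between -17.1 kcal/mol and -13.3 kcal/mol; so a step of no known class is estimated by its electronic reaction energy less 15.1 kcal/mol, with 2.0 kcal/mol as the margin. That margin comes from the steps counted, most of which lose a small molecule, and does not hold for every class: many steps that split a molecule take off about 18 kcal/mol. -16.5 kcal/mol is the median correction of 226 counted steps of this one class; four in five of them lie from -17.0 kcal/mol to -15.8 kcal/mol; the step told here stands inside that range. On a further step of the class the estimate of the reaction energy in free energy is its electronic reaction energy less 16.5 kcal/mol, give or take 0.7 kcal/mol, as far as that range reaches from the median; neither margin says how accurate a reaction energy is at this level: each measures the spread of the correction. The coarser rule, worked on this step, gives 26.9 kcal/mol where the calculation has 25.3 kcal/mol: 1.6 kcal/mol apart, inside the coarser rule's margin of 2.0 kcal/mol. Worked with the class's median, 42.0 kcal/mol less 16.5 kcal/mol comes to 25.5 kcal/mol, 0.2 kcal/mol from the computed 25.3 kcal/mol, inside the class's margin of 0.7 kcal/mol; here the class's rule comes nearer. On the same geometries the more reliable ωB97M-V/def2-TZVP gives this step an electronic reaction energy of +30.9 kcal/mol.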